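How high is the barrier when an aryl bromide meets a copper complex? The drawing gives the step: `O=C1/C(=C\c2ccc(F)cc2)CCOc2cc[c:3]([Br:4])cc21.[Cu:2]<-1(<-[n]2c(cccc2)-c2cccc[n]21)[N:1]1C(CCC1)=O>>[Cu:2]<-1(<-[n]2c(-c3cccc[n]31)cccc2)([c:3]1cc2c(cc1)OCC/C(C2=O)=C/c1ccc(cc1)F)([N:1]1CCCC1=O)[Br:4]`. What happens here is the cleavage of an aryl-halogen bond at a neutral copper complex, an oxidative addition. The two molecules lie together as one complex at the start. Coordinates and energies are those of OrbMol v2 (a neural network potential). The ligands of Cu2 at the start include bipyridine and a deprotonated pyrrolidinone, and N1 is the atom of the pyrrolidinone bonded to Cu2. On the partner, Br4 sits on C3 of a benzene ring, which is fused to a ring holding an ether oxygen and a ketone, and a fluorophenyl group stands on the alkene next to that ketone. The aryl halide is not yet bound to Cu2 at the start, and its approach is part of the climb. As drawn, Cu2-C3 and Cu2-Br4 form, and C3-Br4 breaks.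

The forecaster was given the drawing, the kind of step, the method and a note on the starting form, and no number. The forecaster read the copper as an electron-rich centre, held by the neutral chelate and fed by the anionic nitrogen N1, and took that strong donor as what made the step feasible at all, since copper resists giving up electrons. The forecaster judged that reaching the oxidised state was still costly, with the metal forced to bend away from its preferred planar shape to open a site for the arene. The arene seemed not especially activated: C3 sat para to the ring ether oxygen, whose donation made the bond to bromine less eager to accept metal density, the acyl group lay meta and withdrew only weakly, and the enone and fluorophenyl groups were too remote to matter much, while the free ortho positions left the approach uncrowded. That led the forecaster to a concerted saddle point shared by the metal, C3 and Br4, with a fairly high barrier, raised a little by the bound start and by the gas phase offering no stabilisation to a polarised saddle. The product appeared crowded yet enriched by strong bonds from copper to carbon and bromine, and the forecaster judged it modestly uphill. The forecaster reasoned that an uphill step pointed to a fairly late saddle, with Cu2-C3 nearly formed and C3-Br4 clearly stretched.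

OrbMol v2 was fitted to ωB97M-V/def2-TZVPD, and a small network trained at that level on similar steps corrected its electronic energies. All three points were computed with paired spins, as a singlet. Gas-phase electronic energy is meant, measured from the first minimum, if nothing else is said. The computation shows an activation barrier of 26.5 kcal/mol in electronic energy. The barrier is counted from one conformer and arrangement of the partners, and a lower one is not ruled out. The electronic energies hold no zero-point energy. The same climb comes to 25.0 kcal/mol as the free energy of activation at 298 K and one atmosphere (low modes treated after Grimme). Thermal terms were taken from the uncorrected potential. The end lies 18.6 kcal/mol above the start in electronic energy, and in free energy at 298 K the end lies at 16.2 kcal/mol against the start. C3-Br4 passes from 1.90 Å through 2.26 Å at the top of the barrier to 2.93 Å. At the top of the barrier Cu2-C3 is 2.03 Å, in the final form 1.89 Å, and Cu2-Br4 is 2.36 Å at the top of the barrier and 2.30 Å in the final form. At the top of the barrier Cu2-N1 is 1.97 Å, in the final form 1.89 Å. The angle C3-Cu2-Br4 is 61° at the top of the barrier and 88° in the final form, and the angle N1-Cu2-C3 is 93° at the top of the barrier and 83° in the final form. For the barrier in electronic energy the forecast came to 29.0 kcal/mol, 2.5 kcal/mol too high, and on the end minus the start in electronic energy the forecaster said 7.0 kcal/mol, which is 11.6 kcal/mol too low. The guess of 1.97 Å for Cu2-C3 in the transition structure ended up 0.06 Å too short, and on C3-Br4 at the transition state the forecaster said 2.25 Å, which is 0.01 Å too short. At the end of this step one nitrogen of the chelating ligand is held only loosely by copper.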